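How high is the barrier when this ring leaves its chair? Take the drawing first.

`O=C(N1CCCC1)[NH:5][C@@H:2]1[CH2:3][CH2:7][CH2:1][C@H:4]([NH:6]c2nc(-c3n[nH]c4ncc(F)cc34)ncc2F)[CH2:8]1`

Read the labels around the ring: C2, C3, C7, C1, C4 and C8 form the moving part, a closed loop of carbons. C2 carries N5, the nitrogen of a urea whose far end is a pyrrolidine ring. C4 carries N6, which links to a fluorinated pyrimidine, and that pyrimidine bears a fused pyrazole and pyridine pair with a fluorine of its own. C8 stands between C2 and C4, bonded to both. What happens here is a cyclohexane ring moving out of its chair. Every bond stays in place, and start and end are drawn alike. OrbMol v2 (a neural network potential) provided both geometries and energies. Look first at how the ring carries its two nitrogens. In the chair, N5 on C2 is axial and N6 on C4 is axial. Whether this chair is the lower of the two was not computed. A chair lies at the start and a twist-boat at the end.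

The forecaster began from C8, which joins C2 and C4, and took the start for the crowded form of a cis ring, with the two nitrogens close together on one face. A bare ring served as the reference, with its usual half-chair barrier and its twist-boat some way above the chair. The strain between the nitrogens, and their contacts with the axial hydrogen on the C7 side, looked likely to ease as the substituents splayed apart on leaving the chair, which would pull both energies down. Against that, the forecaster saw that the same closeness helped in the gas phase, where the urea carbonyl on N5 could accept a hydrogen bond from the hydrogen on N6, or the hydrogen on N5 could reach a pyrimidine nitrogen or the fluorine. Twisting would stretch that contact, though the flexible urea arm could follow, and part of the strain relief would be paid back. On balance the forecaster judged that strain relief won by a little, putting the barrier just under the parent value and the twist-boat somewhat nearer the start than in the bare ring. The pyrrolidine and the fused aromatic system were treated as remote spectators.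

Now the calculation. Counting starts at the first minimum, with gas-phase electronic energy. The ring faces a climb of 10.6 kcal/mol to the saddle point. The path was traced from a single initial conformer. Counted from the start, the final form is 5.2 kcal/mol higher. The end form sits behind a return barrier of 5.4 kcal/mol. At the saddle point the total pucker of the ring comes to 0.55 Å; it is 0.54 Å in the chair and 0.75 Å in the twist-boat. Set these beside the forecast. The guess of 9.0 kcal/mol for the barrier was 1.6 kcal/mol too low. The guess of 4.0 kcal/mol for end minus start proved 1.2 kcal/mol too low. Both verdicts rest on the calculated energies. The potential imitates ωB97M-V with def2-TZVPD. This account covers the path traced above. Other ways out of this chair, and the other chair, were not computed.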